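Let us put the structures on the board: `ClC(Cl)(Cl)[C:6](=[NH:5])[O:9][CH2:2]/[CH:7]=[CH:4]/c1ccccn1>>ClC(Cl)(Cl)[C:6]([NH:5][C@@H:4](c1ccccn1)[CH:7]=[CH2:2])=[O:9]`. As drawn, from left to right, this step is a [3,3]-sigmatropic rearrangement of an allylic imidate to an amide (the Overman type).

As its first thought the forecaster pictured N5, C6, O9, C2, C7 and C4 as a cyclic array, in which N5 would close onto C4 while O9-C2 would break. Before we follow that thought, let us read the drawing together. N5 carries a hydrogen and is doubly bonded to C6. C6 also holds the trichloromethyl group and O9, and O9 is joined to the methylene carbon C2. C2 is bonded to C7, and C7 is doubly bonded to C4, which carries the pyridyl ring. Between the two sides N5-C4 forms and O9-C2 breaks, while C6-O9 rises to a double bond, N5-C6 drops to a single bond, C2-C7 rises to a double bond and C7-C4 drops to a single bond.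

Now we can take up the forecaster's argument. The forecaster reasoned that the trichloromethyl group would withdraw electron density from C6. It reasoned that this would make O9 a good leaving group and weaken O9-C2 early along the path. The forecaster expected the pyridyl ring to delocalize the positive charge that would build on the allyl fragment. The forecaster concluded that the allyl unit would acquire cationic character before N5 had made much progress toward C4. The forecaster judged that O9-C2 would be considerably stretched at the transition state, and that N5-C4 would still be long.

On the barrier, two things should pull against each other. The forecaster thought that the loss of conjugation between the ring and the alkene would raise the barrier, and that the weak nucleophilicity of the imine nitrogen would raise it too. It reasoned that the electron-poor imidate carbon and the stabilized allyl fragment would keep the barrier in check. The forecaster concluded that the transition state would be central because one bond would have gone a good part of the way while the other would only be beginning to form.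

Now we go to the calculation, one question at a time, and we begin with distances. As a yardstick for the bond that closes, the calculation has N5-C4 at 1.46 Å at the product end of the path. The optimised saddle geometry has N5-C4 at 2.25 Å at the transition state. The forecast of 2.35 Å for N5-C4 came out 0.10 Å too long, which counts as a hit.

We turn to the bond that opens. Its yardstick is O9-C2 at 1.45 Å at the reactant end of the path, and the optimised saddle geometry has O9-C2 at 2.07 Å at the transition state. The forecast of 2.05 Å for O9-C2 came out 0.02 Å too short, which counts as a hit.

How far has each bond come? Here by bond order is meant the Wiberg bond order in the IAO basis, by charge the IAO charge, at B3LYP-D3(BJ)/def2-SVP. The two bonds we have been watching appear as N5-C4 with a bond order of 0.26 at the transition state and O9-C2 with a bond order of 0.31. Around the ring we also find C6-O9 with a bond order of 1.43 and N5-C6 with a bond order of 1.54. The allyl carbons give us C2-C7 with a bond order of 1.47 and C7-C4 with a bond order of 1.43. Along the path the bonds change in one stage. N5-C4 stands at 27% of its change in bond order at the transition state, and O9-C2 stands at 65% of its change in bond order. The two forming and breaking bonds have made 46% of their change in bond order on average. The blind forecast that the transition state would be central holds: the transition state is central.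

That leaves the energies, so let us fix the convention on the board. Unless something else is named, an energy here is an electronic energy at ωB97M-V/def2-TZVP on geometries from B3LYP-D3(BJ)/def2-SVP in the gas phase, and a barrier is counted from the reactant at its lowest located minimum. The transition state computed for this step is a chair. For the step as a whole we write down a -16.8 kcal/mol reaction energy in electronic energy between the separate, relaxed molecules of the two sides at ωB97M-V/def2-TZVP//B3LYP-D3(BJ)/def2-SVP in the gas phase. The climb comes out as a barrier of 36.2 kcal/mol in electronic energy above the reactant at its lowest located minimum at ωB97M-V/def2-TZVP//B3LYP-D3(BJ)/def2-SVP in the gas phase. The blind forecast of 27.0 kcal/mol for the barrier in electronic energy above the reactant at its lowest located minimum at ωB97M-V/def2-TZVP//B3LYP-D3(BJ)/def2-SVP in the gas phase came out 9.2 kcal/mol too low.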